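We put the step on the board: `C=C/[CH:6]=[N+:9](/C)[CH2-:2].C[Se][CH:3]=[CH2:7]>>C=C[C@H:6]1[N:9](C)[CH2:2][C@@H:3]([Se]C)[CH2:7]1`. The forecaster judged the dipole to be electron-rich and high-lying. The step drawn here, read from left to right, is a 1,3-dipolar cycloaddition of an azomethine ylide to an alkene. Partner A is `C=C/[CH:6]=[N+:9](\[CH2-:2])C`, which bears C2, C6 and N9, and partner B is `[CH2:7]=[CH:3][Se]C`, which bears C3 and C7.

Let us read the drawing slowly. C6 carries the vinyl group, N9 carries the methyl group, and C2 is a bare methylene end. On the alkene, C3 carries the methylseleno group and C7 is the unsubstituted methylene end. Two bonds form, C6-C7 and C2-C3. The product is a five-membered ring. The transition state we are looking at is the exo one.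

Now we follow the forecast to its guesses. The forecaster reasoned that the vinyl group on C6 would spread the charge of the dipole and flatten its reactivity slightly. That should make the barrier a little higher than for an unsubstituted ylide. Partner B should be electron-rich as well, and the forecaster inferred that the pairing would be weakly polarized. The forecaster concluded that the barrier would be that of a mildly mismatched yet facile addition.

For the two lengths, the forecaster expected the bond to the unsubstituted carbon C7 to be the more advanced. The selenium on C3 should tolerate a longer, later-forming C2-C3 bond. The forecaster judged this directing effect to outweigh the delocalization at C6. With the ring only partly closed, the forecaster pictured a central transition state.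

So we turn to the calculation, and we begin with the height of the climb. Energies are given in electronic energy at ωB97M-V/def2-TZVP//B3LYP-D3(BJ)/def2-SVP in the gas phase and a barrier is counted from the complex of the two partners, unless something else is named. One set of structures, the saddle point and the minima on both sides as optimised at B3LYP-D3(BJ)/def2-SVP, gives a barrier in electronic energy above the complex of the two partners in the gas phase of 3.1 kcal/mol at B3LYP-D3(BJ)/def2-SVP, 2.5 kcal/mol at B3LYP-D3(BJ)/6-31G(d), 2.4 kcal/mol at M06-2X/6-31G(d), 2.3 kcal/mol at PBE0-D3(BJ)/def2-TZVP and 3.5 kcal/mol at ωB97M-V/def2-TZVP. The blind forecast of 12.0 kcal/mol for the barrier in electronic energy above the complex of the two partners at ωB97M-V/def2-TZVP//B3LYP-D3(BJ)/def2-SVP in the gas phase turned out 8.5 kcal/mol too high.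

What does the climb ask of each partner? The electronic distortion energy of partner A at B3LYP-D3(BJ)/def2-SVP in the gas phase, 8.1 kcal/mol, and that of partner B, 8.1 kcal/mol, are about the same. Against that distortion stands an electronic interaction energy of -18.1 kcal/mol between the two distorted partners at the transition state at B3LYP-D3(BJ)/def2-SVP in the gas phase.

Next we write the frontier orbitals on the board, one pair at a time. The HOMO of partner A at -4.2 eV at B3LYP-D3(BJ)/def2-SVP pairs with the LUMO of partner B at -0.1 eV at B3LYP-D3(BJ)/def2-SVP. The other pair brings the HOMO of partner B at -5.7 eV at B3LYP-D3(BJ)/def2-SVP together with the LUMO of partner A at -0.9 eV at B3LYP-D3(BJ)/def2-SVP. The gap from the HOMO of partner A to the LUMO of partner B at B3LYP-D3(BJ)/def2-SVP, 4.2 eV, is smaller than the gap from the HOMO of partner B to the LUMO of partner A at B3LYP-D3(BJ)/def2-SVP, 4.8 eV.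

Now we measure the new bonds at the saddle point. The optimised structure has C6-C7 at 2.45 Å at the transition state. The forecast of 2.20 Å for C6-C7 turned out 0.25 Å too short. Across the forming ring we read C2-C3 at 2.39 Å. The forecast of 2.35 Å for C2-C3 turned out 0.04 Å too short, which counts as a hit. The guess that C6-C7 would be the shorter, more advanced bond does not hold: it is slightly longer than C2-C3. At the other end of the path the structure has C6-C7 at 1.56 Å at the product end of the path and C2-C3 at 1.56 Å.

We also want the atoms that carry these bonds, and for that we need a convention. Charges are IAO charges and bond orders are Wiberg bond orders in the IAO basis, at B3LYP-D3(BJ)/def2-SVP. On partner A we start from C6 with a charge of -0.17 e at the reactant end of the path and C2 with a charge of -0.34 e. Next come C6 with a charge of -0.11 e at the transition state and C2 with a charge of -0.27 e. On partner B we start from C7 with a charge of -0.27 e at the reactant end of the path and C3 with a charge of -0.28 e. Next come C7 with a charge of -0.31 e at the transition state and C3 with a charge of -0.30 e.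

How far along is the saddle point, then? Along the old frame we find C6-N9 with a bond order of 1.26, N9-C2 with a bond order of 1.32 and C7-C3 with a bond order of 1.64. The new bonds show C6-C7 with a bond order of 0.26 and C2-C3 with a bond order of 0.29. The path has a single stage. C2-C3 and C6-C7 are about equally far along at the transition state, with a synchronicity of 0.94 at the transition state. C6-C7 has made 24% of its change in bond order at the transition state, and C2-C3 has made 27% of its change in bond order. On average the two forming bonds stand at 25% of their change in bond order. The blind forecast that the transition state would be central does not hold: the saddle point is early.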